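`Clc1cccc([C:10]#[N+:1][N-:9][C:2]2=[C:8]([CH3:3])CCC2)c1`

The question is how high the barrier of the step below stands, and which numbers the one word barrier can stand for.

A benzene ring with a chlorine in the meta position sits on C10, and C10 is triply bonded to N1, which bears the formal positive charge. N9 bears the formal negative charge and links N1 to C2. C2 belongs to a carbon ring and is doubly bonded to its ring neighbour C8. That carbon ring has five members. C8 carries a methyl group, whose carbon is C3, and H3 is one of the three hydrogens on C3. The step as drawn is `Clc1cccc([C:10]#[N+:1][N-:9][C:2]2=[C:8]([CH3:3])CCC2)c1>>Clc1cccc(/[CH:10]=[N:1]/[N:9]=[C:2]2/CCC[C:8]2=[CH2:3])c1`.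

Set the two sides against each other. H3 has left C3 and stands on C10: the H3-C3 bond breaks and the H3-C10 bond forms. In the same step C3-C8 rises to a double bond, C8-C2 drops to a single bond and C2-N9 rises to a double bond. N1-C10, triple on the left, is drawn double on the right. The reactant carries formal charges on N1 and N9, and the product carries none. C10 now bears the former H3 beside its benzene ring, and C3 has become a methylene end on the five-membered ring.

The step drawn here, read from left to right, is a [1,6] shift of hydrogen from a methyl group, cis to the dipole on the far carbon of the vinyl group, to the nitrile carbon of an N-vinyl nitrile imine, giving an azine.

This shift is one of two rival steps of this nitrile imine, and this calculation does not show it to beat the other, ring closure to a 4H-pyrazole.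

How high does the saddle point of this step stand above the reactant? Does that height change when zero-point energy, thermal terms and the treatment of low modes enter? And where does the step end?

The level is ωB97M-V/def2-TZVP//B3LYP-D3(BJ)/def2-SVP in the gas phase, the energies are given in electronic energy and a barrier is counted from the reactant at its lowest located minimum, unless something else is named.

Starting from the bare electronic energy, the saddle point stands at a 25.7 kcal/mol barrier at ωB97M-V/def2-TZVP//B3LYP-D3(BJ)/def2-SVP in the gas phase, in electronic energy, above the reactant at its lowest located minimum.

Zero-point energy is the next term to include. With it the same saddle point stands at a 23.2 kcal/mol barrier at ωB97M-V/def2-TZVP//B3LYP-D3(BJ)/def2-SVP in the gas phase, in electronic energy with zero-point energy, above the reactant at its lowest located minimum.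

The enthalpy of activation is the difference in enthalpy between the saddle point and the reactant, where each enthalpy holds the electronic energy, the zero-point energy, the thermal energy and the pressure-volume term. In enthalpy the step comes to a 22.2 kcal/mol barrier at ωB97M-V/def2-TZVP//B3LYP-D3(BJ)/def2-SVP in the gas phase, in enthalpy, above the reactant at its lowest located minimum.

Free energy is the next kind, and there the step comes to a 25.6 kcal/mol barrier at ωB97M-V/def2-TZVP//B3LYP-D3(BJ)/def2-SVP in the gas phase, in free energy (harmonic, 1 atm), above the reactant at its lowest located minimum. As a shift, going from electronic energy to free energy (harmonic, 1 atm) at B3LYP-D3(BJ)/def2-SVP in the gas phase moves the barrier, counted from the reactant at its lowest located minimum, by 0.1 kcal/mol: the two values count as about the same.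

The low modes can also be handled after Grimme, in place of the plain harmonic treatment. That treatment places the step at a 24.8 kcal/mol barrier at ωB97M-V/def2-TZVP//B3LYP-D3(BJ)/def2-SVP in the gas phase, in free energy (low modes after Grimme, 1 atm), above the reactant at its lowest located minimum.

The standard state is the last choice to vary. With the molar standard state, the harmonic treatment comes to a 25.6 kcal/mol barrier at ωB97M-V/def2-TZVP//B3LYP-D3(BJ)/def2-SVP in the gas phase, in free energy (harmonic, 1 M), above the reactant at its lowest located minimum. The treatment of low modes after Grimme, on that same standard state, comes to a 24.8 kcal/mol barrier at ωB97M-V/def2-TZVP//B3LYP-D3(BJ)/def2-SVP in the gas phase, in free energy (low modes after Grimme, 1 M), above the reactant at its lowest located minimum.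

The step has a reaction energy of -24.0 kcal/mol at B3LYP-D3(BJ)/def2-SVP in the gas phase, in electronic energy, between the minima at the two ends of the path.

The step has a reaction energy of -31.1 kcal/mol at ωB97M-V/def2-TZVP//B3LYP-D3(BJ)/def2-SVP in the gas phase, in electronic energy, between the minima at the two ends of the path.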